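Two molecules stand on the left of `Clc1ccccc1-c1cccc[n:9]1.C[C:5](=[O:2])[O:6][OH:1]>>Clc1ccccc1-c1cccc[n+:9]1[O-:1].C[C:5]([OH:2])=[O:6]`, and the groups at their reacting atoms can be read off the drawing. One reacting atom lies in the first molecule; the other five lie in the second.

What surrounds the nitrogen? In `Clc1ccccc1-c1cccc[n:9]1` the reacting atom is N9, the nitrogen of a six-membered pyridine ring, bonded to two ring carbons and to nothing else. One of those two carbons carries a phenyl ring through a single carbon-carbon bond, and that phenyl ring has chlorine on the carbon next to the link.

What surrounds the peroxide unit? In `C[C:5](=[O:2])[O:6][OH:1]` the carbonyl carbon C5 bears a methyl group, a double bond to O2 and a single bond to O6. O6 is bonded to O1, and O1 carries H1, which makes O1 the outer oxygen of the chain.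

The step drawn here, read from left to right, is an oxidation of a pyridine at nitrogen to its N-oxide by a peracid.

Which bonds change? Two bonds form and two break. At the nitrogen, N9-O1 forms and O1-O6 breaks. At the hydrogen, O1-H1 breaks and H1-O2 forms. Around the carbon, C5-O2 drops to a single bond and O6-C5 rises to a double bond.

What is new in the products? In `[O-:1][n+:9]1ccccc1-c1ccccc1Cl` the pyridine nitrogen bears a formal positive charge, and O1, bonded to N9 alone, bears a formal negative charge. The second product, `CC(=O)O`, is acetic acid.

One level throughout, B3LYP-D3(BJ)/def2-SVP, geometries and harmonic frequencies included; 298.15 K, ideal gases at 1 atm each; in this class two molecules meet at the saddle point; each barrier is taken from the separated molecules. A Gibbs free energy of activation adds to the electronic barrier the changes in zero-point energy, thermal enthalpy and, times minus the temperature, entropy. The electronic barrier of this step, 10.5 kcal/mol, becomes 21.2 kcal/mol in free energy: the correction amounts to +10.7 kcal/mol. By itself the entropy term is +10.9 kcal/mol: two molecules that moved freely are one unit at the saddle point, and that motion is now vibration. Among 58 steps of this class the correction runs from +9.7 kcal/mol to +12.4 kcal/mol in four cases of five, with +10.2 kcal/mol as its median; the step told here lies inside that range. With 10.2 kcal/mol added, the electronic barrier met the barrier in free energy within 2.2 kcal/mol in at least four of five counted steps; the same serves for a further step of the class. For this step the sum is 20.7 kcal/mol, the computed barrier 21.2 kcal/mol: a gap of 0.5 kcal/mol, inside the margin.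

How often such an estimate holds was counted on some computed cases of the class; for further cases it may hold less often.

This step's electronic barrier is better taken from ωB97M-V/def2-TZVP, which on the same geometries gives 21.6 kcal/mol.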